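A: Take `Cl[B:6](Cl)[CH2:1]/[CH:5]=[CH:8]/c1ccccc1>>Cl[B:6](Cl)[C@H:8](c1ccccc1)[CH:5]=[CH2:1]`. Two bonds to B6 are at stake: B6-C8 forms and B6-C1 breaks. B6 keeps both of its chlorines, and C8 carries the phenyl ring on each side of the arrow.

B: And the carbon chain between those two atoms?

A: It has to reorganise in the same step. C1-C5 rises to a double bond and C5-C8 drops to a single bond, which leaves C1 as a methylene end and puts a new stereocentre at C8.

B: So what are we looking at?

A: The step drawn here, read from left to right, is a 1,3-borotropic shift of an allylboron compound.

B: How high is the saddle point on the way across? And is that one number, or does it depend on where the count starts and on the method used?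

A: Let us fix a convention. Energies are given in electronic energy at ωB97M-V/def2-TZVP//B3LYP-D3(BJ)/def2-SVP in the gas phase, unless something else is named, and a barrier is counted from the reactant at its lowest located minimum. On that footing, the calculation assigns the step a barrier of 22.3 kcal/mol in electronic energy above the reactant at its lowest located minimum at ωB97M-V/def2-TZVP//B3LYP-D3(BJ)/def2-SVP in the gas phase.

B: The path has a minimum of its own at the reactant end. What does a count from there give?

A: The same saddle point carries a barrier of 22.3 kcal/mol in electronic energy above the minimum at the reactant end of the path at ωB97M-V/def2-TZVP//B3LYP-D3(BJ)/def2-SVP in the gas phase.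

B: Now keep the structures and change the method. What does each level give?

A: On the geometries optimised at B3LYP-D3(BJ)/def2-SVP, the saddle point's and those of the minima on both sides, the barrier in electronic energy above the reactant at its lowest located minimum in the gas phase comes to 26.0 kcal/mol at B3LYP-D3(BJ)/def2-SVP, 28.3 kcal/mol at B3LYP/6-31G(d), 25.7 kcal/mol at B3LYP-D3(BJ)/6-31G(d), 21.2 kcal/mol at M06-2X/def2-TZVP and 22.3 kcal/mol at ωB97M-V/def2-TZVP.

B: Take the level of the geometries as the reference. What is the comparison for the plain functional?

A: Set against B3LYP-D3(BJ)/def2-SVP, B3LYP/6-31G(d)//B3LYP-D3(BJ)/def2-SVP raises the barrier, counted from the reactant at its lowest located minimum, by 2.3 kcal/mol, both in electronic energy in the gas phase.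

B: And with the same basis set and the dispersion term added?

A: Set against B3LYP-D3(BJ)/def2-SVP, B3LYP-D3(BJ)/6-31G(d)//B3LYP-D3(BJ)/def2-SVP moves the barrier, counted from the reactant at its lowest located minimum, by 0.3 kcal/mol, which counts as about the same, both in electronic energy in the gas phase.

B: What about the remaining comparison?

A: Set against B3LYP-D3(BJ)/def2-SVP, M06-2X/def2-TZVP//B3LYP-D3(BJ)/def2-SVP lowers the barrier, counted from the reactant at its lowest located minimum, by 4.8 kcal/mol, both in electronic energy in the gas phase.

B: Where does the step lead, once B6 sits on C8?

A: The step has a reaction energy in electronic energy between the minima at the two ends of the path at ωB97M-V/def2-TZVP//B3LYP-D3(BJ)/def2-SVP in the gas phase that comes to 4.4 kcal/mol. The path shows a reaction energy in electronic energy between the minima at the two ends of the path at B3LYP-D3(BJ)/def2-SVP in the gas phase that comes to 6.0 kcal/mol.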